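`C[C:4](=[S:2])[O:5][c:7]1cccc(-c2ccc(C#N)cc2)c1`

Study notes, structures before anything else. In the reactant C4 carries three things: a methyl group, a double bond to S2 and a single bond to O5. O5 is joined on its other side to C7, a ring carbon of a benzene ring. That ring bears a second benzene ring on the carbon meta to C7, and the second ring has a cyano group para to the link between the two rings. The reactant has S2 bonded to C4 alone.

The step as drawn: `C[C:4](=[S:2])[O:5][c:7]1cccc(-c2ccc(C#N)cc2)c1>>C[C:4]([S:2][c:7]1cccc(-c2ccc(C#N)cc2)c1)=[O:5]`. As drawn, from left to right, this step is a 1,3 shift of an aryl group from oxygen to sulfur in O-aryl thiono compounds.

Reading the two sides against each other, C7-S2 forms and C7-O5 breaks. Around C4, C4-S2 drops to a single bond and O5-C4 rises to a double bond. C4 keeps its methyl group and stays bonded to both S2 and O5 on either side of the arrow. The two rings and the cyano group are drawn alike on both sides. So C7 is the carbon that changes partners, from O5 to S2. In the product, S2 sits between C4 and C7, and O5 is bonded to C4 alone. C7 is the ring carbon to keep an eye on from here.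

Before numbers, the conventions: the setting, unless another is named: electronic energy, B3LYP-D3(BJ)/def2-SVP, the gas phase, with a barrier measured from the minimum at the reactant end of the path. Also, by bond order is meant the Wiberg bond order in the IAO basis. The path has a single stage.

Where does the transition state lie? The transition state comes at 48% of the stretch of the path in which the bonds change. At C7 there are two bonds to watch, C7-S2 and C7-O5, and the point at 48% of the stretch of the path in which the bonds change has an electronic energy at B3LYP-D3(BJ)/def2-SVP in the gas phase of 41.4 kcal/mol above the minimum at the reactant end of the path, with 2.29 Å for C7-S2 (bond order 0.54), 1.86 Å for C7-O5 (0.44).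

How high is the climb? The step has a barrier that comes to 41.4 kcal/mol above the minimum at the reactant end of the path, in electronic energy at B3LYP-D3(BJ)/def2-SVP in the gas phase. Beside it stands a barrier that comes to 43.4 kcal/mol above the minimum at the reactant end of the path, in electronic energy at ωB97M-V/def2-TZVP//B3LYP-D3(BJ)/def2-SVP in the gas phase.

How far have the bond changes come at the transition state? Judged by how far the bond changes have come at the transition state, 53% on average (under 40% early, over 60% late), the transition state is central; the per cent of the stretch says where it lies on the way, which is another measure.

Back to C7 and its two partners S2 and O5, past the transition state, where the point at 97% of the stretch of the path in which the bonds change has an electronic energy at B3LYP-D3(BJ)/def2-SVP in the gas phase of 12.7 kcal/mol above the minimum at the reactant end of the path, with 1.97 Å for C7-S2 (bond order 0.95), 2.28 Å for C7-O5 (0.04).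

From the point at 97% of that stretch the energy has 24.5 kcal/mol yet to fall to the minimum at the product end of the path. The overall figure is a reaction energy that comes to -11.8 kcal/mol between the minima at the two ends of the path, in electronic energy at B3LYP-D3(BJ)/def2-SVP in the gas phase.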